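`[CH:6]#[N+:8][O-:9].O=C(c1ccco1)[CH:4]=[CH2:2]>>O=C(c1ccco1)[C@H:4]1[O:9][N:8]=[CH:6][CH2:2]1`

`Cl[C:6]#[N+:8][O-:9].O=C(c1ccco1)[CH:4]=[CH2:2]>>O=C(c1ccco1)[C@@H:4]1[O:9][N:8]=[C:6](Cl)[CH2:2]1`

Read from left to right, both reactions drawn here are of one class: each is a 1,3-dipolar cycloaddition of a nitrile oxide to an alkene.

The single change between the reactants of the two drawings stands on C6: the hydrogen member has a hydrogen atom there, the chloro member a chlorine atom. The products are drawn with opposite hands at C4, but the hand is arbitrary: each reaction gives both enantiomers. The nitrile oxide in each member is a chain of three atoms, C6, N8 and O9, with C6 triple-bonded to N8, a formal positive charge on N8 and a formal negative charge on O9. The partner is the same in both members: a ketone whose carbonyl carbon is bonded to a furan ring, at the ring carbon next to the ring oxygen, and to the alkene carbon C4, which is double-bonded to the terminal methylene carbon C2. Two bonds form, C6-C2 and O9-C4, joining the ends of the chain to the two alkene carbons. C2-C4 drops to a single bond, C6-N8 is drawn as a double bond in the product, and the formal charges on N8 and O9 are gone. No bond breaks in either drawing. The changed group sits on a reacting atom: C6 is one end of the new bond C6-C2. Each product is an isoxazoline, a five-membered ring of O9, N8, C6, C2 and C4, with the furan-bearing carbonyl group on C4.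

Electronic energy and the gas phase hold for every barrier here; either member's barrier starts from the separated molecules; at 1.0 kcal/mol or less a gap counts as too close to call; the geometries come from B3LYP-D3(BJ)/def2-SVP for both levels. For the hydrogen member the barrier at M06-2X/def2-TZVP is 12.4 kcal/mol, for the chloro member it is 8.2 kcal/mol: the chloro member has the lower one, by 4.2 kcal/mol. The barriers at ωB97M-V/def2-TZVP are 10.5 kcal/mol for the hydrogen member and 5.4 kcal/mol for the chloro member; the chloro member's is the lower by 5.1 kcal/mol. The hydrogen member's barrier moves by -1.9 kcal/mol from M06-2X/def2-TZVP to ωB97M-V/def2-TZVP, the chloro member's by -2.8 kcal/mol; the gap, the chloro member's barrier less the hydrogen member's, goes from -4.2 kcal/mol to -5.1 kcal/mol: a move of 0.9 kcal/mol. For the 865 pairs counted in this class, which 961 reactions make up, the same change of level moves a barrier by 3.1 kcal/mol in the median and a pair's gap by 0.2 kcal/mol, sizes without sign; eight of ten gaps move by 0.6 kcal/mol or less; 479 of the pairs have a gap that is called at M06-2X/def2-TZVP: at ωB97M-V/def2-TZVP the order is kept in 462 of these, turned round in none and too close to call in 17; this pair is among those counted. As for a further pair of this class, carry the gap over from M06-2X/def2-TZVP to ωB97M-V/def2-TZVP unchanged and allow 0.6 kcal/mol, which covers eight cases of ten; a barrier by itself moves by 3.1 kcal/mol in the median, at least twice as far as a gap (0.2 kcal/mol); these numbers leave aside how near either level comes to the truth. The gap of this pair moves by 0.9 kcal/mol, which lies beyond the 0.6 kcal/mol of eight in ten; the chloro member has the lower barrier at M06-2X/def2-TZVP and at ωB97M-V/def2-TZVP alike: the order holds.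

How often such an estimate holds was counted on some computed cases of the class; for further cases it may hold less often.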